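Which bonds have to be made and broken in `C[Si](C)(C)[C:7]#[N+:2][O-:6].C[C:8](F)=[CH2:5]>>C[Si](C)(C)[C:7]1=[N:2][O:6][CH2:5][C@:8]1(C)F`? Read the labels with me. C7-C8 is a new bond, and O6-C5 is a new bond. C7-N2 drops to a double bond, and C8-C5 drops to a single bond. As drawn, no bond breaks outright.

What do you have at the end? Walk round `C[C@:8]1(F)[CH2:5][O:6][N:2]=[C:7]1[Si](C)(C)C`: C7, N2, O6, C5 and C8 make a ring of five atoms. The silicon with its three methyl groups stays on C7, C8 carries the fluorine and a methyl group, and C5 is the methylene end.

As drawn, from left to right, this step is a 1,3-dipolar cycloaddition of a nitrile oxide to an alkene.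

Where do the energies come from? At the saddle point the reacting atoms form a ring of five atoms. That saddle point and the minima on both sides were optimised at B3LYP-D3(BJ)/def2-SVP. Every other level you meet in this case is a single point on those geometries. So two questions are open. How high is the barrier at each level? And how far does the number shift from the geometry's own level to each of the others?

Barriers are counted from the separated molecules; unless something else is named they are given in electronic energy, in the gas phase, at B3LYP-D3(BJ)/def2-SVP.

Start where the structures were found: the calculation gives a barrier of 20.4 kcal/mol in electronic energy above the separated molecules at B3LYP-D3(BJ)/def2-SVP in the gas phase. Change the basis set, and the same structures carry a barrier of 24.7 kcal/mol in electronic energy above the separated molecules at B3LYP-D3(BJ)/def2-TZVP//B3LYP-D3(BJ)/def2-SVP in the gas phase. What about a second functional on that basis set? Its single point yields a barrier of 24.2 kcal/mol in electronic energy above the separated molecules at PBE0-D3(BJ)/def2-TZVP//B3LYP-D3(BJ)/def2-SVP in the gas phase.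

Now the other end of the step, the product against the reactants. Where the structures were found, you get a reaction energy of -26.7 kcal/mol in electronic energy between the separate, relaxed molecules of the two sides at B3LYP-D3(BJ)/def2-SVP in the gas phase. The first single point yields a reaction energy of -22.2 kcal/mol in electronic energy between the separate, relaxed molecules of the two sides at B3LYP-D3(BJ)/def2-TZVP//B3LYP-D3(BJ)/def2-SVP in the gas phase. The second single point yields a reaction energy of -29.5 kcal/mol in electronic energy between the separate, relaxed molecules of the two sides at PBE0-D3(BJ)/def2-TZVP//B3LYP-D3(BJ)/def2-SVP in the gas phase.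

Now the shifts in the barrier, taken in the same order. Going from B3LYP-D3(BJ)/def2-SVP to B3LYP-D3(BJ)/def2-TZVP//B3LYP-D3(BJ)/def2-SVP, in electronic energy in the gas phase, raises the barrier, counted from the separated molecules, by 4.2 kcal/mol. Then the remaining single point: going from B3LYP-D3(BJ)/def2-SVP to PBE0-D3(BJ)/def2-TZVP//B3LYP-D3(BJ)/def2-SVP, in electronic energy in the gas phase, raises the barrier, counted from the separated molecules, by 3.8 kcal/mol.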